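Anyone planning this cycloaddition looks at the ring carbons first, and at what hangs on them. The dipole is the same in all four members, `C[C:5]#[N+:1][O-:7]`. In it N1 stands between C5 and O7, C5 carries a methyl group, N1 has the formal positive charge and O7 the formal negative charge. The other molecule is a quinone ring with one group on it. The bromo member starts from `O=C1C=CC(=O)[C:6](Br)=[CH:3]1`, the fluoro member from `O=C1C=CC(=O)C(F)=C1`, the acetyl member from `CC(=O)C1=CC(=O)C=CC1=O` and the chloro member from `O=C1C=CC(=O)C(Cl)=C1`.

In each of these the double bond under attack joins C3, which bears a hydrogen, to C6, which bears the group that varies. Each of the two carbons sits next to a ring carbonyl. The second ring double bond carries no group, and it stays in the product, as do both ring carbonyls.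

Two bonds form: C5 joins C3, and O7 joins C6. C3-C6 drops to a single bond, and C5-N1 goes from a triple bond to a double bond as drawn. The reacting atoms C5, N1, O7, C6 and C3 form a ring of five atoms at the transition state in every member. The bromo case stands for all four: `C[C:5]#[N+:1][O-:7].O=C1C=CC(=O)[CH:3]=[C:6]1Br>>C[C:5]1=[N:1][O:7][C@:6]2(Br)C(=O)C=CC(=O)[C@H:3]12`. The new ring is fused to the six-membered quinone ring through C3-C6.

The members differ at one place, and that place is a reacting atom. The varied group sits directly on C6, the carbon that receives O7. In the product C6 is bonded to four non-hydrogen atoms, while C3 keeps its hydrogen. As drawn, the members fall into two groups. In the bromo, chloro and fluoro members a halogen atom is bonded straight to C6. In the acetyl member C6 bears the carbonyl carbon of the acetyl group, which puts three carbonyl groups around the ring double bond: two in the ring and one on C6.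

What should that do to the barrier? The forecaster reasoned that the dipole would donate electrons into the empty orbital of the quinone and that this donation would control the barrier. It reasoned that the barrier should drop as the group on C6 pulled density out of the ring double bond. The forecaster expected that the acetyl group would lower the empty orbital most strongly and would polarise C3 toward attack. The forecaster judged that the acetyl member would have the lowest barrier. The halogens were expected to withdraw inductively but also to donate through their lone pairs. That donation should raise the density at C3. The forecaster thought that fluorine would donate most and bromine least, with chlorine between them. The forecaster thought that the soft heavier halogens would accommodate charge at C6 better than fluorine. The forecaster expected that among the halogens the barrier would climb from bromo through chloro to fluoro.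

Now to the calculation. Barriers are counted from the separated molecules; unless something else is named they are given in electronic energy, in the gas phase, at ωB97M-V/def2-TZVP//B3LYP-D3(BJ)/def2-SVP. The blind forecast that the barriers would rise in the order the acetyl member, the bromo member, the chloro member and the fluoro member holds as far as the calculation tells them apart: in rising order of the barrier in electronic energy above the separated molecules at ωB97M-V/def2-TZVP//B3LYP-D3(BJ)/def2-SVP in the gas phase: the acetyl member, 3.3 kcal/mol; the fluoro member, 8.3 kcal/mol, and the bromo member, 8.4 kcal/mol, and the chloro member, 8.5 kcal/mol, about the same. Across the four members the calculation gives a range of 5.2 kcal/mol between the lowest and the highest value of the barrier in electronic energy above the separated molecules at ωB97M-V/def2-TZVP//B3LYP-D3(BJ)/def2-SVP in the gas phase in the series.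

Does the reaction energy move from member to member along with the barrier? In rising order of the reaction energy in electronic energy between the separate, relaxed molecules of the two sides at ωB97M-V/def2-TZVP//B3LYP-D3(BJ)/def2-SVP in the gas phase: the fluoro member, -48.9 kcal/mol; the acetyl member, -45.4 kcal/mol; the chloro member, -43.7 kcal/mol, and the bromo member, -43.6 kcal/mol, about the same.

Next come the transition states themselves. The bond orders are of Wiberg's kind, in the IAO basis and the charges are IAO charges, at B3LYP-D3(BJ)/def2-SVP. How far have the new bonds come? The transition state is early in all four members. Put in figures, the two forming bonds have made 29% of their change in bond order on average at the transition state of the bromo member, and the two forming bonds have made 28% of their change in bond order on average at the transition state of the fluoro member. For the other two, the two forming bonds have made 29% of their change in bond order on average at the transition state of the acetyl member, and the two forming bonds have made 29% of their change in bond order on average at the transition state of the chloro member.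

The distances between the reacting atoms give the same structures in ångström. On the new carbon-carbon bond, in rising order of the length of C5-C3 at the transition state: the acetyl member, 2.08 Å, and the bromo member, 2.08 Å, and the chloro member, 2.09 Å, about the same; the fluoro member, 2.14 Å. On the new carbon-oxygen bond, in rising order of the length of O7-C6 at the transition state: the fluoro member, 2.25 Å; the acetyl member, 2.31 Å, and the chloro member, 2.31 Å, and the bromo member, 2.32 Å, about the same. Within one member the two bonds can be set against each other: C5-C3 is further along than O7-C6 at the transition state of the bromo member, C5-C3 is further along than O7-C6 at the transition state of the acetyl member, and C5-C3 is further along than O7-C6 at the transition state of the chloro member. How evenly do the two bonds change? In rising order of the synchronicity at the transition state: the bromo member, 0.72, and the acetyl member, 0.73, and the chloro member, 0.73, about the same; the fluoro member, 0.81.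

That leaves the charges on the reacting atoms. For the ring carbon that keeps its hydrogen, in rising order of the charge on C3 at the transition state: the fluoro member, -0.25 e; the bromo member, -0.20 e, and the chloro member, -0.20 e, about the same; the acetyl member, -0.17 e. For the ring carbon that bears the varied group, in rising order of the charge on C6 at the transition state: the bromo member, -0.08 e, and the acetyl member, -0.06 e, about the same; the chloro member, -0.02 e; the fluoro member, 0.30 e. On the dipole side, the bromo member carries 0.08 e on C5 at the transition state of the bromo member and -0.29 e on O7. The fluoro member has 0.08 e on C5 at the transition state of the fluoro member and -0.31 e on O7. For the acetyl member the same two atoms hold 0.09 e on C5 at the transition state of the acetyl member and -0.29 e on O7. With chlorine on C6 the dipole holds 0.08 e on C5 at the transition state of the chloro member and -0.30 e on O7.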